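`O=[S:1]1(=O)[CH2:3][CH:8]=[CH:6][C@H:5]1c1c(F)c(F)c(F)c(F)c1F>>O=[S:1]=O.Fc1c(F)c(F)c(/[CH:5]=[CH:6]/[CH:8]=[CH2:3])c(F)c1F`

`O=[S:1]1(=O)[CH2:3][CH:8]=[CH:6][C@H:5]1c1ccc(Br)cc1>>O=[S:1]=O.Brc1ccc(/[CH:5]=[CH:6]/[CH:8]=[CH2:3])cc1`

Each of the two reactions drawn here, read from left to right, is a cheletropic loss of sulfur dioxide from a 3-sulfolene to a diene.

The one change between the two structures is the aryl ring on C5. The pentafluorophenyl member carries a benzene ring with fluorine on all five free ring positions; the 4-bromophenyl member carries a benzene ring with one bromine opposite the point of attachment and hydrogen on the other four positions. The rest of the two starting molecules is the same. Each is a five-membered ring of one sulfur and four carbons, with two oxygens on the sulfur and one carbon-carbon double bond in the ring. Going round from the sulfur, S1 is joined to C3, a methylene carbon; C3 is joined to C8; C8 is joined by the double bond to C6; C6 is joined to C5; and C5 closes the ring back to S1. C5 bears one hydrogen and the aryl ring, and it is a stereocentre as drawn.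

In both members two bonds break, C3-S1 and C5-S1, and no new bond joins atoms that were apart. C3-C8 rises to a double bond. C6-C5 rises to a double bond. C8-C6 drops to a single bond. The changed group sits directly on C5, one of the two carbons whose bond to S1 breaks. The products are sulfur dioxide, the same in both members, and an open-chain diene with the carbon sequence C3, C8, C6, C5, which has a methylene end at C3 and the aryl ring on C5. The C6-C5 double bond is drawn trans.

All barriers here come from one level, B3LYP-D3(BJ)/def2-SVP, in the gas phase; gaps of 1.0 kcal/mol or less are left uncalled; the geometries come from B3LYP-D3(BJ)/def2-SVP for both kinds of energy, the harmonic frequencies from the same level; the two barriers have the same kind of zero: the reactant at its lowest located minimum; 298.15 K and 1 atm, ideal gas, are the conditions of the free energies.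

The barriers in electronic energy are 16.8 kcal/mol for the pentafluorophenyl member and 15.7 kcal/mol for the 4-bromophenyl member: the 4-bromophenyl member has the lower barrier, by 1.1 kcal/mol.

For the pentafluorophenyl member the barrier in free energy is 13.5 kcal/mol, for the 4-bromophenyl member it is 12.9 kcal/mol; with 0.6 kcal/mol between the two, the barriers are too close to call.

Going from electronic energy to free energy, the barrier of the pentafluorophenyl member moves by -3.3 kcal/mol, that of the 4-bromophenyl member by -2.8 kcal/mol; the gap, the 4-bromophenyl member's barrier less the pentafluorophenyl member's, goes from -1.1 kcal/mol to -0.6 kcal/mol: a move of 0.5 kcal/mol.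

With 397 pairs of 293 reactions of this class counted, the same change of the kind of energy moves a barrier by 2.5 kcal/mol in the median and a pair's gap by 0.4 kcal/mol, sizes without sign; eight of ten gaps move by 1.2 kcal/mol or less; where the gap is called in electronic energy, in 225 pairs, the order holds in free energy in 179, turns in none and is too close to call in 46; this pair is among those counted.

For a further pair of this class, the gap in electronic energy carries over to free energy as it is, within 1.2 kcal/mol in eight cases of ten; a barrier by itself moves by 2.5 kcal/mol in the median, at least twice as far as a gap (0.4 kcal/mol); how true the harmonic treatment is lies outside these numbers.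

Worked on this pair: a move of 0.5 kcal/mol, within the allowance of 1.2 kcal/mol; the order of the two is called in electronic energy and too close to call in free energy.

How often such an estimate holds was counted on some computed cases of the class; for further cases it may hold less often.

Outside that comparison, on the same geometries, the more reliable ωB97M-V/def2-TZVP gives electronic barriers of 30.4 kcal/mol for the pentafluorophenyl member and 29.4 kcal/mol for the 4-bromophenyl member.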